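In `CO[C:4](=[CH:7]/[CH:2]=[CH2:10])/[CH:3]=[CH:8]\[CH3:6]>>CO[C:4](/[CH:7]=[CH:2]\[CH3:10])=[CH:3]/[CH:8]=[CH2:6]`, the bond to be made is H6-C10 and the bond to be broken is H6-C6. The step drawn here, read from left to right, is a [1,7]-sigmatropic hydrogen shift.

The reactant is a conjugated triene carrying a methyl group and a methoxy group. Its chain of seven carbon atoms runs C10, C2, C7, C4, C3, C8, C6, with double bonds drawn at C2-C10, C4-C7 and C8-C3. The hydrogen donor C6 is the methyl carbon: it bears H6 and two further hydrogens and is joined to C8 by a single bond. The hydrogen acceptor C10 is a methylene end: it bears two hydrogens and is joined to C2 by a double bond. Neither reacting carbon carries any substituent beyond its hydrogens. The methoxy group stands on C4, the fourth atom from either end of the chain, and C4 bears no hydrogen, while C2, C3, C7 and C8 bear one each. Both inner double bonds are drawn cis: C4 and C6 lie on one side of C8-C3, and C3 and C2 lie on one side of C4-C7. As H6 passes from C6 to C10, the whole bonding pattern of the chain shifts. C2-C10 drops to a single bond, C7-C2 rises to a double bond, C4-C7 drops to a single bond, C3-C4 rises to a double bond, C8-C3 drops to a single bond, and C6-C8 rises to a double bond. In the product, C10 is a methyl carbon bearing the former H6, C6 is a methylene end, and the methoxy group sits on C4 in its new double bond to C3. Stripped of labels, the two sides are one and the same structure.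

Barriers from the reactant at its lowest located minimum, in electronic energy, in the gas phase, on geometries optimised at B3LYP-D3(BJ)/def2-SVP. The barrier of this step: 22.7 kcal/mol at B3LYP-D3(BJ)/def2-SVP; 24.2 kcal/mol at B3LYP-D3(BJ)/def2-TZVP; the move, +1.5 kcal/mol. The 151 steps of its class computed alike show +2.1 kcal/mol in the median for that change, eight of ten between +1.8 kcal/mol and +2.7 kcal/mol: this step lies under the lower end of that span. What to allow for on a next step of this class computed alike: 0.6 kcal/mol around the barrier at B3LYP-D3(BJ)/def2-SVP with the class's median added, as in eight of ten or more of these steps. Tried on this step: 24.8 kcal/mol expected, 24.2 kcal/mol found at B3LYP-D3(BJ)/def2-TZVP: off by 0.6 kcal/mol, inside the allowance.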